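The forecaster thought at once of a fragmentation: a five-membered ring with two oxygens would fall apart into two neutral molecules. I follow that thought on the structures before I look at anything else.

The reactant is `C[C:3]1(OO)[O:2]C[CH:5](C)[O:4]1`. C3 carries a methyl group, a hydroperoxy group and both ring oxygens, O2 and O4. C5 carries a methyl group and is bonded to O4. The products are `C[C:3](OO)=[O:4]` and `C[CH:5]1C[O:2]1`. I read off what has to happen. O2-C3 breaks. C5-O4 breaks. C5-O2 forms, and that closes the three-membered ring of the second product. O4 stays on C3, and C3-O4 rises to a double bond. I commit to that list and move on.

Now the forecaster's reasoning, step by step. The forecaster reasoned that the hydroperoxy oxygen and O4 would both feed lone-pair density into the developing carbonyl at C3. It reasoned that this should make the loss of O2 from C3 comparatively easy and give that cleavage a head start. The forecaster pictured the substitution at C5 as the costly part, since a secondary ring carbon would be poorly set up for closing a three-membered ring while O4 departs. The forecaster argued that no charges would separate in the gas phase and that the new carbonyl would pay back only part of the cost of the small ring. A high barrier was therefore expected. For the geometry, the forecaster expected O2-C3 to be considerably stretched but not yet gone. It expected the new C5-O2 contact to be still long. The forecaster concluded that breaking at C3 would run ahead while making at C5 would trail, so that the balance of progress should put the saddle point midway.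

That is the forecast. I turn to the calculation, geometry first.

The reacting atoms C3, O2, C5 and O4 form a ring of four atoms at the transition state. I take the new bond. The optimised saddle point has C5-O2 at 2.00 Å at the transition state. On this distance, the forecast of 2.00 Å for C5-O2 was exactly right, which counts as a hit.

Next the bond from the ring oxygen to C3. In the starting minimum I find O2-C3 at 1.39 Å at the reactant end of the path. The saddle point shows O2-C3 at 1.63 Å at the transition state. The forecast of 1.90 Å for O2-C3 was 0.27 Å too long.

One bond is left, the one between C5 and its departing oxygen. Its start is C5-O4 at 1.43 Å at the reactant end of the path. Set against its neighbour, C5-O4 at the transition state, 2.43 Å, is longer than O2-C3, 1.63 Å.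

Lengths alone do not tell me how far each bond has come. I need bond orders, and a convention for them: bond orders are Wiberg bond orders in the IAO basis and charges are IAO charges, at B3LYP-D3(BJ)/def2-SVP. I go through the three bonds one at a time. C5-O4 has made 80% of its change in bond order at the transition state. C5-O2 has made 41% of its change in bond order. O2-C3 has made 38% of its change in bond order. For the sequence, along the path C5-O4 changes before O2-C3, and along the path C5-O4 changes before C5-O2. The forecaster's guess that the cleavage of O2-C3 would have a head start and run ahead does not hold. The carbonyl in the making shows a bond order of 1.34 for C3-O4 at the transition state. And the course as a whole: the path runs in one stage.

Where does that place the saddle point on the way from reactant to products? The three forming and breaking bonds have made 53% of their change in bond order on average at the transition state. As to its position, the blind forecast that the transition state would be central holds: the transition state is central.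

The motion across the top is checked quickly. The structure has a single imaginary frequency of 611i cm-1. Within that mode, of the stretching of the three forming and breaking bonds in the imaginary mode, C5-O2 makes up 48%.

Only the height remains. Before any energy I fix the convention: barriers are counted from the minimum at the reactant end of the path; unless something else is named they are given in electronic energy, in the gas phase, at M06-2X/def2-TZVP//B3LYP-D3(BJ)/def2-SVP. The end points are separated by an 18.0 kcal/mol reaction energy in electronic energy between the minima at the two ends of the path at M06-2X/def2-TZVP//B3LYP-D3(BJ)/def2-SVP in the gas phase. The climb from the dioxolane to the four-atom ring comes out as a barrier in electronic energy above the minimum at the reactant end of the path at M06-2X/def2-TZVP//B3LYP-D3(BJ)/def2-SVP in the gas phase that comes to 78.3 kcal/mol. For the height, the blind forecast of 42.0 kcal/mol for the barrier in electronic energy above the minimum at the reactant end of the path at M06-2X/def2-TZVP//B3LYP-D3(BJ)/def2-SVP in the gas phase was 36.3 kcal/mol too low.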